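`C[C:3]#[N+:10][CH-:8][C:5](Oc1ccccc1)=[C:6](C)[CH3:7]>>C/[CH:3]=[N:10]/[CH:8]=[C:5](/Oc1ccccc1)[C:6](C)=[CH2:7]`

`C[C:3]#[N+:10][CH-:8][C:5](C(F)(F)F)=[C:6](C)[CH3:7]>>C/[CH:3]=[N:10]/[CH:8]=[C:5](/C(F)(F)F)[C:6](C)=[CH2:7]`

Each of the two reactions drawn here, read from left to right, is a [1,6] shift of hydrogen from a methyl group, cis to the dipole on the far carbon of the vinyl group, to the nitrile carbon of a C-vinyl nitrile ylide, giving a 2-azatriene.

Both reactions run along the same open chain of six atoms: C3, N10, C8, C5, C6 and C7. Each reactant carries a methyl group on C3, a formal positive charge on N10 and a formal negative charge on C8, which bears one hydrogen. C6 holds two methyl groups, and C7 with its hydrogen H7 belongs to one of them. In both reactions the H7-C7 bond breaks and the H7-C3 bond forms. C7 becomes a methylene end, and C3 becomes a carbon bearing one hydrogen and its methyl group. C7-C6 rises to a double bond, C5-C8 rises to a double bond, and C6-C5 drops to a single bond. The carbon-nitrogen triple bond of the reactant is drawn as a double bond in the product, and the formal charges are gone. The one group that is changed sits on C5: in the phenoxy member it is an oxygen joined to a phenyl ring, and in the trifluoromethyl member it is a carbon bearing three fluorines. C5 takes part in neither the bond that forms nor the bond that breaks; it stands next to C6, which is bonded to C7, and next to C8, which is bonded to N10. Each product is an uncharged open chain with the changed group still on C5 and a methyl group still on C6.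

For either member a barrier is the height above the reactant at its lowest located minimum; both media use one set of geometries, optimised in the gas phase; all barriers here are electronic energies from one level, B3LYP-D3(BJ)/def2-SVP; at 1.0 kcal/mol or less a gap counts as too close to call. The phenoxy member's barrier stands at 13.4 kcal/mol and the trifluoromethyl member's at 9.0 kcal/mol in the gas phase: the two lie 4.4 kcal/mol apart, and the trifluoromethyl member has the lower barrier. In a conductor-like polarizable continuum model of toluene the barrier is 14.0 kcal/mol for the phenoxy member and 9.3 kcal/mol for the trifluoromethyl member; the trifluoromethyl member's is the lower by 4.7 kcal/mol. Between the gas phase and the conductor-like model of toluene the two barriers move by +0.6 kcal/mol (the phenoxy member) and +0.3 kcal/mol (the trifluoromethyl member); the trifluoromethyl member's barrier less the phenoxy member's makes a gap of -4.4 kcal/mol before the change and of -4.7 kcal/mol after, a move of 0.3 kcal/mol. Taking the counted pairs of the class together, 162 pairs of 148 reactions, the sizes of the moves have these medians: 0.6 kcal/mol for a barrier, 0.1 kcal/mol for a gap; for eight of ten gaps the move is 0.3 kcal/mol or less; the order that is called in the gas phase, in 55 pairs, stands in the conductor-like model of toluene in 50, is turned round in none and is too close to call in 5; the class's count takes in this pair too. Turning to a further pair of the class, what the gap is in the gas phase serves as the estimate in the conductor-like model of toluene, and eight of ten stay within 0.3 kcal/mol of that; the barriers themselves move at least twice as far: 0.6 kcal/mol in the median against 0.1 kcal/mol; the 0.3 kcal/mol comes from the spread of the gaps' moves and says nothing of the error of the continuum model. This pair's gap moves by 0.3 kcal/mol, within the allowance of 0.3 kcal/mol; the pair's order holds: the trifluoromethyl member has the lower barrier in the gas phase and in the conductor-like model of toluene.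

How often such an estimate holds was counted on some computed cases of the class; for further cases it may hold less often.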